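At the reactant end of the path, before any bond has started to change, the atoms are bonded as on the left of this reaction: `O[C:5](O)=[O:1].C=[C:9](C)[NH:2]N>>C=[C:9](C)[O:1][C:5](O)(O)[NH:2]N`. One partner is carbonic acid, `O[C:5](O)=[O:1]`. Its carbon C5 carries two hydroxyl groups and a double bond to O1, and O1 has no other neighbour. The other partner is `C=[C:9](C)[NH:2]N`. Its carbon C9 carries a methyl group, a double bond to a methylene end, and N2. That nitrogen holds one hydrogen and is joined to a second nitrogen, which ends the chain as an amino group.

What has to happen to these atoms? Reading across the arrow, N2 leaves C9 and ends up on C5, and O1 ends up on C9. So N2-C5 forms, C9-O1 forms and N2-C9 breaks, while C5-O1 drops to a single bond. Two bonds form and one breaks. Everything else stays as drawn: C5 keeps both hydroxyl groups, C9 keeps its methyl group and its methylene end, N2 keeps its hydrogen and its amino group, and no hydrogen changes place. In `C=[C:9](C)[O:1][C:5](O)(O)[NH:2]N`, O1 links C9 to C5, and C5 carries four single bonds. The calculation has the reacting atoms form a ring of four atoms at the transition state, made up of N2, C5, O1 and C9.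

Which quantities are there to follow? The three bonds N2-C5, C9-O1 and N2-C9 can each be followed by a length and a bond order, and the path by its energy. Bond orders are Wiberg bond orders in the IAO basis and charges are IAO charges. Energies are given in electronic energy at B3LYP-D3(BJ)/def2-SVP in the gas phase, unless something else is named, and a barrier is counted from the complex of the two partners.

Where do the three bonds stand on the climb? 25% into the stretch of the path in which the bonds change, the electronic energy at B3LYP-D3(BJ)/def2-SVP in the gas phase stands at 37.2 kcal/mol above the complex of the two partners; N2-C5 is 1.88 Å long (bond order 0.35), C9-O1 is 2.39 Å long (0.01), N2-C9 is 1.44 Å long (1.01).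

How high is the top of the climb? Here the ring of four atoms comes into view as the saddle point of the path. In the calculation the transition state carries a 72.9 kcal/mol barrier in electronic energy above the complex of the two partners at B3LYP-D3(BJ)/def2-SVP in the gas phase, and beside it stands a 69.2 kcal/mol barrier in electronic energy above the complex of the two partners at ωB97M-V/def2-TZVP//B3LYP-D3(BJ)/def2-SVP in the gas phase.

Where on the path does that top lie? The transition state comes at 65% of the stretch of the path in which the bonds change, and judged by how far the bond changes have come, the transition state is late.

Do the bonds change together or one after the other? For the new bond on C5 set against each of the other two, along the path N2-C5 changes before C9-O1, and along the path N2-C5 changes before N2-C9. For the remaining pair, along the path C9-O1 and N2-C9 change together. Each bond also has its own place on the stretch: N2-C5 is half changed at 35% of the stretch of the path in which the bonds change, C9-O1 is half changed at 64% of that stretch, and N2-C9 is half changed at 67% of that stretch.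

With three bonds changing at these places, how many stages does the path have? The path runs in one stage.

What is left to look at is the far side of the top, with the same three bonds in view. Where do they stand at the last point of the stretch? 99% into the stretch of the path in which the bonds change, the electronic energy at B3LYP-D3(BJ)/def2-SVP in the gas phase stands at 40.3 kcal/mol above the complex of the two partners; N2-C5 is 1.44 Å long (bond order 0.96), C9-O1 is 1.42 Å long (0.94), N2-C9 is 2.24 Å long (0.08). At 99% of that stretch the path is not yet at its end: the energy there lies 15.7 kcal/mol above the minimum at the product end of the path. The calculation gives a reaction energy in electronic energy between the minima at the two ends of the path at B3LYP-D3(BJ)/def2-SVP in the gas phase that comes to 24.6 kcal/mol.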